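A: Take the step as drawn: `C/[N:9]=[C:6](\c1ccco1)[N-:2][N+:3]#[C:1]c1ccccc1>>C[n:9]1[c:6](-c2ccco2)[n:2][n:3][c:1]1-c1ccccc1`. One bond forms, C1-N9, and none breaks.

B: And the bonds that stay in place?

A: C6-N9, drawn double on the left, drops to a single bond. N2-C6 gains double-bond character. C1-N3 is drawn triple on the left and stands in the ring on the right. As drawn, from left to right, this step is a ring closure of an N-imidoyl nitrile imine to a 4H-1,2,4-triazole.

B: How high is the barrier, and does the answer change with the kind of energy or the level?

A: The level is ωB97M-V/def2-TZVP//B3LYP-D3(BJ)/def2-SVP in the gas phase, the energies are given in electronic energy and a barrier is counted from the reactant at its lowest located minimum, unless something else is named. The climb to the saddle point comes out as a barrier of 3.8 kcal/mol above the reactant at its lowest located minimum, in electronic energy at ωB97M-V/def2-TZVP//B3LYP-D3(BJ)/def2-SVP in the gas phase.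

B: What happens once zero-point energy goes in?

A: The calculation then shows a barrier of 3.4 kcal/mol above the reactant at its lowest located minimum, in electronic energy with zero-point energy at ωB97M-V/def2-TZVP//B3LYP-D3(BJ)/def2-SVP in the gas phase.

B: And the next kind along?

A: Next comes a barrier of 2.9 kcal/mol above the reactant at its lowest located minimum, in enthalpy at ωB97M-V/def2-TZVP//B3LYP-D3(BJ)/def2-SVP in the gas phase.

B: Free energy?

A: The harmonic treatment yields a barrier of 4.3 kcal/mol above the reactant at its lowest located minimum, in free energy (harmonic, 1 atm) at ωB97M-V/def2-TZVP//B3LYP-D3(BJ)/def2-SVP in the gas phase.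

B: What does the treatment of low modes after Grimme do?

A: Each vibration's entropy is placed between that of a harmonic oscillator and that of a free rotor, the softer vibrations closer to the rotor, while zero-point energy and enthalpy stay harmonic. With it the calculation arrives at a barrier of 4.1 kcal/mol above the reactant at its lowest located minimum, in free energy (low modes after Grimme, 1 atm) at ωB97M-V/def2-TZVP//B3LYP-D3(BJ)/def2-SVP in the gas phase.

B: And the standard state?

A: Changing it gives a barrier of 4.3 kcal/mol above the reactant at its lowest located minimum, in free energy (harmonic, 1 M) at ωB97M-V/def2-TZVP//B3LYP-D3(BJ)/def2-SVP in the gas phase. With the Grimme treatment, the result is a barrier of 4.1 kcal/mol above the reactant at its lowest located minimum, in free energy (low modes after Grimme, 1 M) at ωB97M-V/def2-TZVP//B3LYP-D3(BJ)/def2-SVP in the gas phase.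

B: What about the comparison at the level of the geometry?

A: At B3LYP-D3(BJ)/def2-SVP in the gas phase, enthalpy in place of electronic energy moves the barrier, counted from the reactant at its lowest located minimum, by 0.9 kcal/mol: the two values count as about the same. At B3LYP-D3(BJ)/def2-SVP in the gas phase, free energy (harmonic, 1 atm) in place of electronic energy moves the barrier, counted from the reactant at its lowest located minimum, by 0.5 kcal/mol: the two values count as about the same.

B: Now keep the geometries and vary the level. What comes out?

A: One set of structures, the saddle point and the minima on both sides as optimised at B3LYP-D3(BJ)/def2-SVP, gives a barrier in electronic energy above the reactant at its lowest located minimum in the gas phase of 4.3 kcal/mol at B3LYP-D3(BJ)/def2-SVP, 4.5 kcal/mol at B3LYP-D3(BJ)/def2-TZVP, 6.0 kcal/mol at M06-2X/def2-TZVP, 4.6 kcal/mol at ωB97X-D/def2-SVP and 3.8 kcal/mol at ωB97M-V/def2-TZVP.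

B: And each one against the level of the geometry?

A: With B3LYP-D3(BJ)/def2-SVP as the reference, B3LYP-D3(BJ)/def2-TZVP//B3LYP-D3(BJ)/def2-SVP moves the barrier, counted from the reactant at its lowest located minimum, by no more than 0.2 kcal/mol, in electronic energy in the gas phase: the two values count as about the same. With B3LYP-D3(BJ)/def2-SVP as the reference, ωB97X-D/def2-SVP//B3LYP-D3(BJ)/def2-SVP moves the barrier, counted from the reactant at its lowest located minimum, by no more than 0.3 kcal/mol, in electronic energy in the gas phase: the two values count as about the same. With B3LYP-D3(BJ)/def2-SVP as the reference, M06-2X/def2-TZVP//B3LYP-D3(BJ)/def2-SVP gives a barrier, counted from the reactant at its lowest located minimum, that is 1.7 kcal/mol higher, in electronic energy in the gas phase.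

B: Where does the step lead?

A: The step has a -63.3 kcal/mol reaction energy between the minima at the two ends of the path, in electronic energy at ωB97M-V/def2-TZVP//B3LYP-D3(BJ)/def2-SVP in the gas phase. The ring closure shows a -55.3 kcal/mol reaction energy between the minima at the two ends of the path, in electronic energy at B3LYP-D3(BJ)/def2-SVP in the gas phase.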